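In `Clc1ccc([S@:7]([CH2:1][CH:3]=[CH2:5])=[O:6])cc1>>Clc1ccc([S:7][O:6][CH2:5][CH:3]=[CH2:1])cc1` the bond to be made is C5-O6 and the bond to be broken is C1-S7. As drawn, from left to right, this step is a [2,3]-sigmatropic rearrangement of an allylic sulfoxide or selenoxide (the Mislow-Evans type). The reactant is an allyl aryl sulfoxide: S7 is a stereocentre as drawn, and it bears O6, the methylene carbon C1 of the allyl chain, and a benzene ring with chlorine para to sulfur. The chain runs from C1 to the methine carbon C3 and on to the terminal methylene carbon C5, with the double bond drawn between C3 and C5. C1 and C5 each bear two hydrogens and C3 bears one. The product is a sulfenate ester, in which S7 holds the aryl ring and a single bond to O6, while O6 holds the chain through C5. The product is drawn with no stereodescriptor at S7. S7-O6 drops to a single bond, C5-C3 drops to a single bond, and C3-C1 rises to a double bond. At the saddle point the reacting atoms C1, C3, C5, O6 and S7 form a ring of five atoms. Every barrier here is an electronic energy at B3LYP-D3(BJ)/def2-SVP; no structure was relaxed in a solvent model: each such model acts on the gas-phase geometries as they are; the zero of every barrier is the reactant at its lowest located minimum. From the gas phase to a conductor-like polarizable continuum model of toluene this step's barrier goes from 11.4 kcal/mol to 12.8 kcal/mol; the shift with the change of medium is +1.4 kcal/mol. In the class as counted, 157 steps, the barrier shifts by a median of +1.5 kcal/mol, in eight of ten steps by +1.0 kcal/mol to +1.8 kcal/mol; this step is one of the counted; it lies within that span. For a further step that belongs to this class, the class's rule gives that step's barrier in the conductor-like model of toluene as the one in the gas phase plus 1.5 kcal/mol; the margin on that is 0.5 kcal/mol, the farthest that the span runs from its median; such a margin leaves the continuum model's own error aside. On the present step 11.4 kcal/mol plus 1.5 kcal/mol comes out at 12.9 kcal/mol; in the conductor-like model of toluene the calculation finds 12.8 kcal/mol, a distance of 0.1 kcal/mol, inside the margin; had nothing been added, 1.4 kcal/mol would lie between the two. This step's gas-phase barrier is better taken from ωB97M-V/def2-TZVP, which on the same geometries gives 23.8 kcal/mol.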